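Trust the drawing for connectivity and for nothing else. The step as drawn is `C1CC1[N+:5](=[CH2:3])[O-:4].Fc1ccc([C:6]#[CH:9])cc1>>Fc1ccc([C:6]2=[CH:9][O:4][N:5](C3CC3)[CH2:3]2)cc1`. Look at what sits on each reacting atom. N5 bears the cyclopropyl ring and a formal positive charge; its neighbour O4 bears a formal negative charge and no other substituent. C3, double-bonded to N5, is a methylene end with two hydrogens. In the other partner, C6 bears the fluorinated phenyl ring, and C9, its neighbour across the triple bond, is the terminal carbon with one hydrogen.

As drawn, from left to right, this step is a 1,3-dipolar cycloaddition of a nitrone to an alkyne.

What does the drawing demand? C3-C6 forms, so the methylene end meets the carbon with the phenyl ring. O4-C9 forms, so the oxygen meets the terminal carbon. C3-N5 drops to a single bond. C6-C9 is a triple bond on the left of the arrow and a double bond on the right. The product holds a ring of five atoms, with the cyclopropyl ring on its nitrogen and the phenyl ring on one of its carbons. N5 carries no formal charge there. That is all the structures say; the rest has to come from the calculation.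

What follows is electronic energy at B3LYP-D3(BJ)/def2-SVP in the gas phase, with each barrier counted from the complex of the two partners, wherever nothing else is named. Bond orders are Wiberg bond orders in the IAO basis and charges are IAO charges.

Take C3 and C6, then O4 and C9: how far apart are they near the start of the stretch? 3% of the way along the stretch of the path in which the bonds change, the electronic energy at B3LYP-D3(BJ)/def2-SVP in the gas phase lies 9.7 kcal/mol above the complex of the two partners; C3-C6 measures 2.68 Å (bond order 0.06), O4-C9 measures 2.41 Å (0.08).

Where does the transition state lie? The transition state comes at 41% of the stretch of the path in which the bonds change.

How high is that point? The calculation finds a barrier of 17.8 kcal/mol at B3LYP-D3(BJ)/def2-SVP in the gas phase, in electronic energy, above the complex of the two partners. Beside it stands a barrier of 20.2 kcal/mol at ωB97M-V/def2-TZVP//B3LYP-D3(BJ)/def2-SVP in the gas phase, in electronic energy, above the complex of the two partners.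

How far have C3-C6 and O4-C9 come there, judged by bond order? The two forming bonds have made 32% of their change in bond order at the transition state, on average: by that measure (under 40% early, over 60% late) it is early; where it lies on the way, in per cent of the stretch, is another measure. The path runs in one stage.

And what do C3-C6 and O4-C9 measure further along the stretch? 96% of the way along the stretch of the path in which the bonds change, the electronic energy at B3LYP-D3(BJ)/def2-SVP in the gas phase lies 25.8 kcal/mol below the complex of the two partners; C3-C6 measures 1.58 Å (bond order 0.94), O4-C9 measures 1.45 Å (0.99).

At 96% of that stretch the path is not yet at its end: the energy there lies 14.0 kcal/mol above the minimum at the product end of the path. In the calculation the step has a reaction energy of -39.8 kcal/mol at B3LYP-D3(BJ)/def2-SVP in the gas phase, in electronic energy, between the minima at the two ends of the path.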